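How high is the barrier to turning about the bond between the rings in each of these molecules? The step, each time, is a turn about the bond that joins two aromatic rings, by way of the flat form. I have worked from calculation alone, with the drawings in front of me. OrbMol v2 (a neural network potential) yielded the structures and energies.

Take molecule A, `[n:2]1(-[c:1]2[c:7](ccc[cH:6]2)OC)[c:5]([S:8]CC(Nc2ccc(F)cc2)=O)nn[c:3]1-[c:4]1c(cccc1)F`, a triazole joined by N2-C1 to a methoxyphenyl ring. Of the four atoms beside the axis of molecule A, C5 bears a sulfur substituent, C3 bears an aryl ring, C7 bears a methoxy group and C6 bears a hydrogen. The sulfur S8 carries a chain that ends in an amide of a fluorophenyl amine, and the ring on C3 has fluorine as well.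

Next comes molecule B, `c1ccc[c:15](-[c:11]2nc(N)n[cH:17][c:14]2-[c:18]2[cH:12]ccc[c:16]2[O:13]C)c1`, a pyrimidine with an amino group between its ring nitrogens, joined by C18-C14 to a methoxyphenyl ring. Of the four atoms beside the axis of molecule B, C16 bears a methoxy group, C12 bears a hydrogen, C11 bears an aryl ring and C17 bears a hydrogen.

Last is molecule C, `[c:26]1([c:28](-[c:29]2c(cc(O)cc2)[OH:21])[n:23][nH][cH:24]1)-[c:27]1[cH:20]ccc[c:25]1[O:19]C`, a pyrazole joined by C27-C26 to a methoxyphenyl ring, with a dihydroxyphenyl ring on its neighbouring carbon. Of the four atoms beside the axis of molecule C, C28 bears an aryl ring, C24 bears a hydrogen, C25 bears a methoxy group and C20 bears a hydrogen.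

How do the barriers rank across the set? Barriers start from the first minimum, in gas-phase electronic energy. The calculation returns a 22.5 kcal/mol barrier for molecule A. One starting conformer of each molecule was followed. Going through the plane brings C5 of molecule A past C6 and C3 past C7. The twist of one ring against the other of molecule A moves from about 80° through 8° at the top to about 65°. At the top, where C5 of molecule A meets C6, S8···H6 is down to 2.25 Å, and the group joined through C3-C4 of molecule A turns as well. The end of molecule A lies at 0.7 kcal/mol against the start, which counts as level.

The same search finds a saddle point 12.7 kcal/mol above the start for molecule B. At the top C16 of molecule B faces C17 and C12 faces C11. At the top the twist about C18-C14 of molecule B comes to 5°; it is about 60° at the outset and about 60° at the finish. At the top, where C16 of molecule B meets C17, O13···H17 is down to 1.98 Å, and the group joined through C11-C15 of molecule B turns as well. The end of molecule B lies at 0.1 kcal/mol against the start, which counts as level.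

The last path gives a climb of 5.7 kcal/mol to the saddle point for molecule C. Going through the plane brings C25 of molecule C past C24 and C20 past C28. At the top the twist of one ring against the other of molecule C comes to 1°; it is about 50° at the outset and about 40° at the finish. Where C25 of molecule C passes C24, O19···H24 closes to 2.21 Å at the top, and a turn about C28-C29 of molecule C comes with the motion. The hydroxyl carrying H21 sits on the ring at C29, and N23 is the pyrazole nitrogen beside C28. H21···N23 of molecule C moves from 1.9 Å through 2.8 Å at the top to 3.4 Å. The end of molecule C lies 3.1 kcal/mol above the start.

Keep the extent of this work in mind when you read these figures. A single saddle point was located per molecule, and others may exist. Behind every energy here stands a trained model. The potential was built to copy ωB97M-V/def2-TZVPD. Set side by side, the figures answer the ranking I asked about. The barriers rise in the order molecule C, molecule B, molecule A. Before you use that ranking, look back at the drawings: the amide chain on molecule A, the amino group on molecule B and the hydroxyl groups on molecule C. The molecules differ in more than the groups beside the axis.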